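Question: for the rearrangement `FC(F)(F)C(F)(F)[C:2]([CH2:9][O:8][CH:5]=[CH2:1])=[CH2:6]>>FC(F)(F)C(F)(F)[C:2](=[CH2:9])[CH2:6][CH2:1][CH:5]=[O:8]`, describe the step from its structures and state what each of the available levels gives for the barrier on the same set of optimised geometries.

The bonds change within a ring of six reacting atoms at the saddle point: C1, C5, O8, C9, C2 and C6, and the calculation finds this ring in a boat shape. The reactant `[CH2:1]=[CH:5][O:8][CH2:9][C:2](=[CH2:6])C(F)(F)C(F)(F)F` is read as a chain of these six atoms. C1 is a terminal methylene carbon joined by a double bond to C5. C5 is bonded to O8, O8 to the methylene carbon C9, and C9 to C2. C2 carries the pentafluoroethyl group and a double bond to the terminal methylene carbon C6. The two ends of the chain are C1 and C6.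

One bond forms and one bond breaks. C1-C6 forms between the two chain ends. O8-C9 breaks in the middle of the chain. The four remaining bonds of the ring change their order. C5-O8 rises to a double bond, which makes C5 an aldehyde carbon. C9-C2 rises to a double bond, so that C9 is the new terminal methylene carbon. C1-C5 drops to a single bond, and C2-C6 drops to a single bond. The product is `[CH2:9]=[C:2]([CH2:6][CH2:1][CH:5]=[O:8])C(F)(F)C(F)(F)F`, in which the pentafluoroethyl group still stands on C2.

How high is the saddle point above the reactant, and what does the step release? The convention comes before any energy: the level is B3LYP-D3(BJ)/def2-SVP in the gas phase and the energies are given in electronic energy, unless something else is named; a barrier is counted from the reactant at its lowest located minimum. For the climb, the optimised structures yield a barrier of 31.1 kcal/mol in electronic energy above the reactant at its lowest located minimum at B3LYP-D3(BJ)/def2-SVP in the gas phase. Across the step the calculation gives a -18.6 kcal/mol reaction energy in electronic energy between the separate, relaxed molecules of the two sides at B3LYP-D3(BJ)/def2-SVP in the gas phase.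

How does the barrier differ when other levels are applied as single points to the same optimised structures, the saddle point and the minima alike? The levels are taken in the order of their names. On those geometries the next result is a barrier of 32.2 kcal/mol in electronic energy above the reactant at its lowest located minimum at B3LYP/6-31G(d)//B3LYP-D3(BJ)/def2-SVP in the gas phase. As for the shift, set against B3LYP-D3(BJ)/def2-SVP, B3LYP/6-31G(d)//B3LYP-D3(BJ)/def2-SVP raises the barrier, counted from the reactant at its lowest located minimum, by 1.1 kcal/mol, both in electronic energy in the gas phase.

What does the second of the three give on the same geometries? Here the result is a barrier of 30.2 kcal/mol in electronic energy above the reactant at its lowest located minimum at B3LYP-D3(BJ)/def2-TZVP//B3LYP-D3(BJ)/def2-SVP in the gas phase. In comparison, set against B3LYP-D3(BJ)/def2-SVP, B3LYP-D3(BJ)/def2-TZVP//B3LYP-D3(BJ)/def2-SVP moves the barrier, counted from the reactant at its lowest located minimum, by 0.9 kcal/mol, which counts as about the same, both in electronic energy in the gas phase.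

One level remains. On the same geometries the molecule shows a barrier of 32.7 kcal/mol in electronic energy above the reactant at its lowest located minimum at PBE0-D3(BJ)/def2-TZVP//B3LYP-D3(BJ)/def2-SVP in the gas phase. For this level, set against B3LYP-D3(BJ)/def2-SVP, PBE0-D3(BJ)/def2-TZVP//B3LYP-D3(BJ)/def2-SVP raises the barrier, counted from the reactant at its lowest located minimum, by 1.6 kcal/mol, both in electronic energy in the gas phase.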